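Start from the drawing, `C=[C:2](N)/[C:5](N)=[C:8](/C)[O:7]C>>C=[C:2](N)[O:7]C.C[C:8]#[C:5]N`: C2 carries an amino group and a methylene end, C5 an amino group, and C8 a methyl group and the methoxy oxygen O7. The steps classed with this one are steps that start from one molecule, taken from a public data set and computed anew; they share one pattern of bonds with it: a carbon-oxygen bond forms, a carbon-carbon bond breaks, a carbon-oxygen bond breaks and a carbon-carbon double bond becomes a triple bond. The class takes in which changing bonds share an atom and leaves out all else in a structure; in size the members go up to 10 non-hydrogen atoms. The reactant is a single open-chain diene, with no ring in the drawing. Its carbon chain runs from the methylene end through C2, C5 and C8 to the methyl group, with double bonds in two places: methylene to C2, and C5 to C8. C5-C2 is the single bond between them, and it joins the two amino-bearing carbons. O7 carries a methyl group of its own besides its bond to C8. O7 and C2 share no bond as drawn, with C8 and C5 lying between them along the chain. In this step C2-O7 forms, C5-C2 breaks and C8-O7 breaks, and the one molecule gives two. C8-C5 rises to a triple bond. The reacting atoms C2, C5, C8 and O7 form a ring of four atoms at the saddle point. On the one side C2 now bears O7 in place of C5; on the other stands an alkyne, with an amino group at C5 and a methyl group at C8 on the ends of its triple bond. The two barriers are taken from the minimum at the reactant end of the path; one level serves throughout, B3LYP-D3(BJ)/def2-SVP, for geometries and harmonic frequencies too; free energies are for an ideal gas at 1 atm, 298.15 K; in this class one molecule passes through the saddle point. A Gibbs free energy of activation adds to the electronic barrier the changes in zero-point energy, thermal enthalpy and, times minus the temperature, entropy. In electronic energy the barrier is 91.5 kcal/mol, in free energy 88.2 kcal/mol: this step's correction comes to -3.3 kcal/mol. Counted over 78 of the class's steps, the correction has a median of -3.0 kcal/mol; the middle four fifths reach from -4.5 kcal/mol to -2.0 kcal/mol; the step told here lies inside that range. The rule to carry over: electronic barrier less 3.0 kcal/mol gives the barrier in free energy, within 1.5 kcal/mol for at least four in five counted steps. 91.5 kcal/mol less 3.0 kcal/mol leaves 88.5 kcal/mol; computed: 88.2 kcal/mol; the gap, 0.3 kcal/mol, lies inside the margin.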